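The reactant is a three-membered aziridine ring whose nitrogen carries a primary carboxamide group, a urea built on the ring nitrogen. The step reads `O=[C:5]([NH2:9])[N:1]1C[CH2:8]1>>[H][H].O=[C:5]=[NH:9].C1[N:1]=[CH:8]1`. It delivers dihydrogen, isocyanic acid and the unsaturated three-membered azirine ring. Three bonds break, C8-H8, C5-N1 and N9-H9, and one new bond forms, H9-H8. In the calculation, the product end of the path is one complex in which the product molecules lie side by side.

The IAO charges on the named atoms, at B3LYP-D3(BJ)/def2-SVP, in e, each at the reactant end of the path, at the transition state and at the product end: H8 0.13, -0.09, -0.02; C8 -0.16, 0.04, 0.02; N1 -0.28, -0.27, -0.25; C5 0.50, 0.52, 0.53; N9 -0.50, -0.50, -0.49; H9 0.27, 0.13, 0.01. H8 is a hydrogen on a ring carbon next to the ring nitrogen, and it leaves as one atom of dihydrogen; the largest shift toward negative charge among the named atoms on the way to the transition state is H8's: 0.22 e. C8 is the ring carbon that bears this hydrogen, bonded to the ring nitrogen N1 and to the other ring carbon; the largest shift toward positive charge among the named atoms on the way to the transition state is C8's: 0.20 e.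

Again reactant end, transition state, product end of the path: the Wiberg orders (IAO basis, at B3LYP-D3(BJ)/def2-SVP) of the bonds that change: H9-H8 0.00, 0.60, 0.99; C8-H8 0.95, 0.23, 0.00; C5-N1 1.03, 0.36, 0.01; N9-H9 0.91, 0.28, 0.01; N1-C8 0.96, 1.59, 1.96; N9-C5 1.17, 1.64, 1.95. C8-H8 is the bond from the ring carbon to its departing hydrogen, and H9-H8 joins that hydrogen to the one released by the amide nitrogen; of the bonds that form or break, C8-H8, which breaks, has come furthest at the transition state, 76% of its change in bond order, and H9-H8, which forms, least, 61%. Over the bonds that form or break (H9-H8, C8-H8, C5-N1 and N9-H9), and not over those that only change their order, the synchronicity at the transition state comes to 0.95; at 1 all of them would have gone through the same share of their change in bond order. Added up over the changing bonds that end at one atom, the Wiberg orders at the reactant end of the path, at the transition state and at the product end come to: H8 (H9-H8 and C8-H8): 0.95, 0.83, 0.99, lowest at the transition state; C8 (C8-H8 and N1-C8): 1.91, 1.82, 1.96, at the transition state neither lowest nor highest by as much as 0.10. With the reacting atoms arranged in a ring of six atoms at the transition state, the fragmentation of the aziridine urea has a barrier in electronic energy above the minimum at the reactant end of the path at ωB97M-V/def2-TZVP//B3LYP-D3(BJ)/def2-SVP in the gas phase that comes to 99.7 kcal/mol.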